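In `COC(=O)[C:7]1=[CH:5][C@H:3]2[C@@H](SC)C[C@@H:8]1[O:9][C:1]2=O>>COC(=O)[C:7]1=[CH:8]C[C@H](SC)[CH:3]=[CH:5]1.O=[C:1]=[O:9]`, a methyl ester group sits on C7, which is doubly bonded to C5 and singly bonded to C8. C8 carries O9 and one hydrogen, and its remaining bond goes to a methylene carbon. That methylene carbon is joined to a carbon bearing a methylthio group, and this carbon is the direct neighbour of C3. C3 carries one hydrogen and is bonded to C5 and to C1. C1 is a carbonyl carbon bonded to O9, and the two atoms O9 and C1 form a link between C8 and C3.

Two bonds break in this step: C3-C1 and C8-O9. The link departs as carbon dioxide, where O9-C1 rises to a double bond and C1 keeps its carbonyl oxygen. In the carbon framework left behind, C3-C5 rises to a double bond, C7-C8 rises to a double bond, and C5-C7 drops to a single bond. C3 and C8 now bear only carbon neighbours and their one hydrogen each. The new carbon product has one six-membered ring holding two double bonds.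

The numbers of 57 reactions of our own computing, each, as drawn, a retro-Diels-Alder loss of carbon dioxide from the bicyclic adduct of a 2-pyrone and an alkene, stand together on a card (a summary in numbers, counted over reactions of one class) of this reaction's class; they all start from the adduct of 2-pyrone, methyl 2-pyrone-3-carboxylate or methyl 2-pyrone-5-carboxylate, and a monosubstituted alkene. All energies here are electronic, at ωB97M-V/def2-TZVP//B3LYP-D3(BJ)/def2-SVP in the gas phase, and a barrier is measured from the minimum at the reactant end of the path. Half of the card's barriers lie under 38.5 kcal/mol, half over it; the middle eight tenths reach from 35.9 kcal/mol to 39.8 kcal/mol. As an estimate for a member left out, the median of the others has a mean absolute error of 1.1 kcal/mol; for 81% of the members it lies within two kcal/mol. For this reaction, left out of the count, the card says 38.5 kcal/mol. 36.1 kcal/mol is the barrier from this reaction's own calculation. Held against the range that eight in ten of the card's barriers fill, this barrier lies inside it. At 2.4 kcal/mol too high, the estimate's miss is larger than the card's mean error of 1.1 kcal/mol. At the saddle point, the card has C3-C1 between 1.79 Å and 1.84 Å in eight of ten reactions and estimates 1.83 Å; calculated: 1.81 Å; the card has C8-O9 between 2.12 Å and 2.19 Å in eight of ten reactions and estimates 2.14 Å; calculated: 2.12 Å.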